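`O=[c:1]1[o:6][n:7][c:4](-[c:3]2ccc(-c3cccc(F)c3)nc2)[o:2]1`

On C4 sits a pyridine ring, joined through its carbon C3, in `O=[c:1]1[o:6][n:7][c:4](-[c:3]2ccc(-c3cccc(F)c3)nc2)[o:2]1>>O=[C:1]=[O:6].Fc1cccc(-c2cc[c:3]([N:7]=[C:4]=[O:2])cn2)c1`. The two ring neighbours of C3 are carbons carrying only hydrogen. Across the pyridine ring from C3 stands the carbon next to the ring nitrogen, and that carbon bears a phenyl ring with a fluorine meta to the link between the two rings. C4 belongs to a five-membered ring that runs C1, O6, N7, C4, O2 and back to C1, with N7 and O2 as its neighbours inside that ring. C1 lies between the two ring oxygens O6 and O2 and bears a carbonyl oxygen outside the ring. N7 carries no substituent. This one molecule gives two. The N7-O6 bond breaks and the C1-O2 bond breaks, releasing C1 with O6 and the carbonyl oxygen as carbon dioxide, in which O6-C1 rises to a double bond. The C3-C4 bond breaks and the C3-N7 bond forms, moving the pyridine ring from carbon to nitrogen. In the second product C3 bears N7, and C4 stands between N7 and O2 in an isocyanate group, where C4-O2 rises to a double bond.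

A card (a summary in numbers, counted over reactions of one class) of this reaction's class rests on 50 reactions that we have computed ourselves; each is, as drawn, a loss of carbon dioxide from a dioxazolone to an isocyanate (the Lossen type); these reactions all start from a 1,4,2-dioxazol-5-one whose position 3 bears a pyridin-3-yl ring with a group at its own position 6. At ωB97M-V/def2-TZVP//B3LYP-D3(BJ)/def2-SVP in the gas phase, all energies are electronic; a barrier counts from the minimum at the reactant end of the path. The card's median barrier is 44.5 kcal/mol, and eight of ten of its barriers lie between 44.1 kcal/mol and 45.0 kcal/mol. Estimating each member by the median of all the others gives a mean absolute error of 0.3 kcal/mol, and 100% of the members come out within two kcal/mol. Without this reaction in the count the card's median, its estimate, is 44.5 kcal/mol. This reaction's own calculation finds a barrier of 44.5 kcal/mol. Held against the range that eight in ten of the card's barriers fill, this barrier lies inside it. The estimate meets the calculated barrier to the tenth; the card's mean error is 0.3 kcal/mol. At the saddle point, C3-N7 measures 2.13 Å to 2.16 Å in eight of ten of the card's reactions, 2.15 Å by the card's estimate and 2.15 Å in the calculation; C3-C4 measures 1.52 Å to 1.53 Å in eight of ten of the card's reactions, 1.52 Å by the card's estimate and 1.52 Å in the calculation; N7-O6 measures 1.91 Å to 1.95 Å in eight of ten of the card's reactions, 1.93 Å by the card's estimate and 1.93 Å in the calculation; C1-O2 measures 2.06 Å to 2.20 Å in eight of ten of the card's reactions, 2.14 Å by the card's estimate and 2.12 Å in the calculation.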